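`Fc1c(F)c(F)c([C:1](=[CH2:3])[N-:9][N+:7]#[C:8]c2ccccc2)c(F)c1F>>Fc1c(F)c(F)c([C:1]2=[N:9][N:7]=[C:8](c3ccccc3)[CH2:3]2)c(F)c1F`

`FC(F)[C:1](=[CH2:3])[N-:9][N+:7]#[C:8]c1ccccc1>>FC(F)[C:1]1=[N:9][N:7]=[C:8](c2ccccc2)[CH2:3]1`

Taken from left to right as drawn, the one reaction is a 1,5-electrocyclisation of an N-vinyl nitrile imine and so is the other.

The pentafluorophenyl member and the difluoromethyl member share the same five reacting atoms: C1, C3, C8, N7 and N9. On the left-hand side of each stands an open chain. The terminal methylene carbon C3 is double-bonded to C1, and C1 is single-bonded to N9, which carries a formal negative charge. N9 is joined to N7, which carries a formal positive charge, and N7 is triple-bonded to C8, the carbon that bears a phenyl group. On the right-hand side of each stands a neutral five-membered ring made of these five atoms, with its two nitrogens adjacent and C3 as a ring methylene between C1 and C8.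

The one new bond is C8-C3, which closes the ring. C1-C3, double on the left, drops to a single bond. N9-C1, single on the left, rises to a double bond. C8-N7, triple on the left, is a double bond on the right. The two formal charges are gone.

The group that differs is the substituent on C1: a pentafluorophenyl group in the pentafluorophenyl member, a difluoromethyl group in the difluoromethyl member. On both sides it is attached through one of its own carbons directly to C1, an atom whose bonds change. In the ring, C1 is bonded to both C3 and N9.

Reaction energies are ranked with their signs, the more negative being the lower, and not ranked at 1.0 kcal/mol or less apart; either member's reaction energy is a difference between the reactant and the product, each at its lowest located minimum: right-hand side less left-hand side; the reaction energies compared are electronic ones, from the single level B3LYP-D3(BJ)/def2-SVP; the four numbers rest on the structures optimised in the gas phase.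

In the gas phase the pentafluorophenyl member shows a reaction energy of -41.1 kcal/mol, the difluoromethyl member one of -38.7 kcal/mol; the difference comes to 2.4 kcal/mol, and the lower value belongs to the pentafluorophenyl member.

The pentafluorophenyl member's reaction energy in a conductor-like polarizable continuum model of toluene amounts to -42.7 kcal/mol, the difluoromethyl member's to -40.3 kcal/mol; the pentafluorophenyl member's reaction energy is the lower of the two, by 2.4 kcal/mol.

The difluoromethyl member's reaction energy less the pentafluorophenyl member's equals the energy of an exchange on paper, in which the difluoromethyl member's reaction runs forwards and the pentafluorophenyl member's backwards.

Between the gas phase and the conductor-like model of toluene the shifts in reaction energy are -1.6 kcal/mol for the pentafluorophenyl member, -1.6 kcal/mol for the difluoromethyl member; the difference is +2.4 kcal/mol both times: unchanged to the tenth.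

Within the class (86 counted pairs from 59 reactions), a reaction energy shifts by 1.7 kcal/mol in the median, a difference by 0.3 kcal/mol (sizes only); eight in ten differences change by 0.5 kcal/mol at most; of 54 pairs with a lower member in the gas phase, that member is still the lower in the conductor-like model of toluene in 49, the other one in none, and the call is too close in 5; this pair was itself counted.

In the case of one more pair from this class, carry the difference in the gas phase over unchanged; eight times out of ten the difference in the conductor-like model of toluene lies within 0.5 kcal/mol of that; in 49 of the 54 ranked pairs the lower member stays the same; for a single reaction energy the median shift is 1.7 kcal/mol, two times the difference's 0.3 kcal/mol or more; the accuracy of the continuum model is not what these counts test.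

The rule holds exactly here: the difference is the same to the tenth at both settings; in the gas phase as in the conductor-like model of toluene, the lower reaction energy belongs to the pentafluorophenyl member.

How often such an estimate holds was counted on some computed cases of the class; for further cases it may hold less often.

On the same geometries the more reliable ωB97M-V/def2-TZVP gives gas-phase reaction energies of -50.0 kcal/mol for the pentafluorophenyl member and -50.5 kcal/mol for the difluoromethyl member. By those values the two reaction energies are too close to rank. In toluene, by the same solvent shifts as above, they become -51.6 kcal/mol for the pentafluorophenyl member and -52.1 kcal/mol for the difluoromethyl member, so there the two reaction energies are too close to rank.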